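`C[C:3](=[O:5])[C@@:6](C1CCC1)([O-:2])[CH:4]1CCC1`

I start with the bonds. C4-C3 has to form. C6-C4 has to break. I write the reaction out: `C[C:3](=[O:5])[C@@:6](C1CCC1)([O-:2])[CH:4]1CCC1>>C[C@@:3]([O-:5])([C:6](C1CCC1)=[O:2])[CH:4]1CCC1`. As drawn, from left to right, this step is an alpha-ketol rearrangement of an alkoxide, a carbon group passing from the carbinol carbon to the carbonyl carbon.

I read the left side atom by atom. C6 holds four partners: O2, C3, C4 and a ring carbon with no label. O2 carries the formal negative charge. C3 holds a methyl group, C6, and O5 by a double bond. The molecule has two four-membered carbon rings. One ring is tied to C6 through C4. The other ring is tied to C6 through the unlabelled carbon.

Now the right side. C3 holds the methyl group, O5, C6 and C4. C6 holds O2, C3 and the second ring. O5 carries the negative charge there. O2-C6 rises to a double bond. C3-O5 drops to a single bond. So the carbonyl group sits at C6 on the right and at C3 on the left. C4 keeps its ring and trades C6 for C3 as its partner. C3 and C6 stay joined. The methyl group stays on C3.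

That settles the atoms. Next I need my conventions. The level is B3LYP-D3(BJ)/ma-def2-SVP (with p functions on hydrogen) in a conductor-like polarizable continuum model of water and the energies are given in electronic energy, unless something else is named; a barrier is counted from the minimum at the reactant end of the path; the geometries were optimised in that medium too. Bond orders are Wiberg bond orders in the IAO basis.

I look at C4 and its two partners, C3 and C6. 26% into the stretch of the path in which the bonds change, the electronic energy at B3LYP-D3(BJ)/ma-def2-SVP (with p functions on hydrogen) in a conductor-like polarizable continuum model of water stands at 16.6 kcal/mol above the minimum at the reactant end of the path; C4-C3 is 2.29 Å long (bond order 0.14), C6-C4 is 1.90 Å long (0.61).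

Where does the transition state lie? The transition state comes at 47% of the stretch of the path in which the bonds change.

How far have the bond changes come there? Judged by how far the bond changes have come at the transition state, 48% on average (under 40% early, over 60% late), the transition state is central; the per cent of the stretch says where it lies on the way, which is another measure.

Which of the two bonds has come further at that point? At the transition state, C6-C4 is further along than C4-C3.

How high is the climb? The calculation gives a barrier of 20.3 kcal/mol in electronic energy above the minimum at the reactant end of the path at B3LYP-D3(BJ)/ma-def2-SVP (with p functions on hydrogen) in a conductor-like polarizable continuum model of water. Beside it stands a barrier of 24.6 kcal/mol in electronic energy above the minimum at the reactant end of the path at ωB97M-V/def2-TZVP//B3LYP-D3(BJ)/ma-def2-SVP (with p functions on hydrogen) in a conductor-like polarizable continuum model of water.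

The path runs in one stage.

I return to C4 and its two partners. 49% into the stretch of the path in which the bonds change, the electronic energy at B3LYP-D3(BJ)/ma-def2-SVP (with p functions on hydrogen) in a conductor-like polarizable continuum model of water stands at 20.3 kcal/mol above the minimum at the reactant end of the path; C4-C3 is 2.14 Å long (bond order 0.35), C6-C4 is 2.15 Å long (0.32). At 49% of that stretch the path is not yet at its end: the energy there lies 21.0 kcal/mol above the minimum at the product end of the path. The calculation finds a -0.7 kcal/mol reaction energy in electronic energy between the minima at the two ends of the path at B3LYP-D3(BJ)/ma-def2-SVP (with p functions on hydrogen) in a conductor-like polarizable continuum model of water.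

Do the two bonds change together or one after the other? Along the path C6-C4 changes before C4-C3.

At which point does each bond reach its midpoint? C6-C4 reaches half of its change at 37% of the stretch of the path in which the bonds change, and C4-C3 reaches half of its change at 60% of that stretch.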